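A: Begin with what the forecaster could see: the reactant `C=C(O)N(C)NC=O`, the product `C=C(O)OC1NN1C`, and the list of bonds that change. It saw no energy, no length and no geometry of the saddle point.

B: Read the bonds off for me.

A: With labels the step is `C=[C:7](O)[N:9](C)N[CH:8]=[O:3]>>C=[C:7](O)[O:3][CH:8]1N[N:9]1C`. N9 carries a methyl group and is joined to C7, the carbon that bears the hydroxyl group and the methylene end. The other nitrogen links N9 to the formyl carbon C8, which is double-bonded to O3. N9-C7 breaks. C7-O3 forms. N9-C8 forms, and that closes a three-membered ring of C8 and the two nitrogens in the product. C8-O3 drops to a single bond.

B: And how did the forecaster reason from there to its guesses?

A: The forecaster reasoned that cutting the nitrogen away from the enol carbon should cost the conjugation of its lone pair with the double bond. It reasoned that the carbonyl group would give up its double-bond character as well. The small ring with two neighbouring nitrogen lone pairs was expected to make the product a high-energy isomer. From this the forecaster concluded that the transition state should look like the product. It also thought that the migrating carbon would have to reach the oxygen while still partly tied to the nitrogen, which should force a tight arrangement of the reacting atoms. It therefore expected a very costly step.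

B: Then the geometry. What does the optimised saddle point look like?

A: The reacting atoms form a ring of four atoms there, and the vibrational analysis gives a single imaginary frequency of 613i cm-1. For the migrating carbon's new partner, the structure has C7-O3 measuring 1.85 Å at the transition state.

B: Against the forecast?

A: The forecast of 1.95 Å for C7-O3 was 0.10 Å too long, which counts as a hit.

B: And the bond that C7 leaves?

A: It starts with N9-C7 measuring 1.42 Å at the reactant end of the path, and the saddle point shows N9-C7 measuring 1.92 Å at the transition state. On this length, the forecast of 2.05 Å for N9-C7 was 0.13 Å too long, which counts as a hit.

B: What about the ring closure?

A: The same structure has N9-C8 measuring 1.44 Å, to be set beside N9-C8 measuring 1.42 Å at the product end of the path.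

B: Lengths are one measure. How far have the bonds come electronically?

A: A definition is needed here: by bond order is meant the Wiberg bond order in the IAO basis, by charge the IAO charge, at B3LYP-D3(BJ)/def2-SVP. By that count N9-C8 stands at 91% of its change in bond order at the transition state. Further, C7-O3 stands at 46% of its change in bond order, and N9-C7 stands at 59% of its change in bond order.

B: Which motion carries the imaginary mode?

A: Of the stretching of the three forming and breaking bonds in the imaginary mode, C7-O3 makes up 62%. Of the stretching of the three forming and breaking bonds in the imaginary mode, N9-C8 makes up 3%.

B: And the overall progress?

A: The three forming and breaking bonds have made 66% of their change in bond order on average at the transition state. As to where the saddle point lies, the blind forecast that the transition state would be late holds: this is a late transition state.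

B: Now the energies. By what convention?

A: This one: what follows is electronic energy at ωB97M-V/def2-TZVP on geometries from B3LYP-D3(BJ)/def2-SVP in the gas phase wherever nothing else is named, with each barrier counted from the minimum at the reactant end of the path. Between the two ends, the calculation finds a 31.1 kcal/mol reaction energy in electronic energy between the minima at the two ends of the path at ωB97M-V/def2-TZVP//B3LYP-D3(BJ)/def2-SVP in the gas phase.

B: How high is the barrier, and does the functional matter?

A: On fixed geometries there is a barrier in electronic energy above the minimum at the reactant end of the path at B3LYP-D3(BJ)/def2-SVP in the gas phase that comes to 91.3 kcal/mol. A second functional yields a barrier in electronic energy above the minimum at the reactant end of the path at M06-2X/def2-TZVP//B3LYP-D3(BJ)/def2-SVP in the gas phase that comes to 87.5 kcal/mol. The third result is a barrier in electronic energy above the minimum at the reactant end of the path at ωB97M-V/def2-TZVP//B3LYP-D3(BJ)/def2-SVP in the gas phase that comes to 87.0 kcal/mol.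

B: And the verdict on that?

A: The blind forecast of 62.0 kcal/mol for the barrier in electronic energy above the minimum at the reactant end of the path at ωB97M-V/def2-TZVP//B3LYP-D3(BJ)/def2-SVP in the gas phase was 25.0 kcal/mol too low.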